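What does this step look like from its structures, how far apart do two kinds of calculation put its barrier, and what should I allow for on the next step of its kind?

Let us start with what sits on the atoms that react. In the first molecule, `Br[C:4]#[N+:5][O-:8]`, the carbon C4 carries a bromine atom and is joined by a triple bond to N5, and N5 in turn carries O8. As drawn, N5 has a formal positive charge and O8 a formal negative charge. In the second molecule, `COC(=O)[C:3](Cl)=[CH2:9]`, the carbon C3 carries a chlorine atom and a methyl ester group, with the carbonyl carbon of the ester attached directly to C3. The other carbon of the double bond, C9, is a methylene end with two hydrogens. Written as one equation, the step is `Br[C:4]#[N+:5][O-:8].COC(=O)[C:3](Cl)=[CH2:9]>>COC(=O)[C@:3]1(Cl)[C:4](Br)=[N:5][O:8][CH2:9]1`. The step drawn here, read from left to right, is a 1,3-dipolar cycloaddition of a nitrile oxide to an alkene.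

Two bonds form, and they link the ends of the two molecules. C4-C3 is a new carbon-carbon bond, joining the carbon that holds bromine to the carbon that holds chlorine and the ester group. O8-C9 is a new carbon-oxygen bond, joining the oxygen to the methylene end. C3-C9 drops to a single bond, and C4-N5 drops from a triple to a double bond. The product, `COC(=O)[C@@:3]1(Cl)[CH2:9][O:8][N:5]=[C:4]1Br`, has a new ring of five atoms: C3, C4, N5, O8 and C9. In that ring, C4 bears the bromine and a double bond to N5, while C3 bears the chlorine and the ester group. The formal charges on N5 and O8 are gone.

On geometries from B3LYP-D3(BJ)/def2-SVP throughout: electronic energies in the gas phase, with barriers from the separated molecules. This step's barrier is 14.4 kcal/mol at B3LYP/def2-SVP and 5.8 kcal/mol at B3LYP-D3(BJ)/def2-SVP: it moves by -8.6 kcal/mol. Of its class 1,453 steps are computed alike: for them that move has a median of -7.7 kcal/mol, and eight of ten lie between -9.1 kcal/mol and -6.3 kcal/mol: this step lies inside that span. For a next step of this class computed alike: add the class's median to the barrier at B3LYP/def2-SVP and allow for 1.4 kcal/mol: so near the sum came to the barrier at B3LYP-D3(BJ)/def2-SVP in eight of ten or more of these steps. Held against this step: the sum, 6.7 kcal/mol, lies 0.9 kcal/mol from the barrier at B3LYP-D3(BJ)/def2-SVP, 5.8 kcal/mol: inside the allowance.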